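`CC[C@@:2]1(c2cccc([N+](=O)[O-])c2)[CH2:4][C:8](=O)[O:1]1`

The quaternary carbon C2 of `CC[C@@:2]1(c2cccc([N+](=O)[O-])c2)[CH2:4][C:8](=O)[O:1]1` carries an ethyl group and a phenyl ring with a nitro group meta to the point of attachment, and its two remaining bonds go to the ring oxygen O1 and the methylene carbon C4. C4 bears two hydrogens and no other substituent, and it is joined to C8, the carbonyl carbon of the lactone. C8 is bonded to O1 as well, so the ring counts four atoms: O1, C2, C4 and C8. The four groups on C2 are all different, which makes C2 a stereocentre.

The step as drawn is `CC[C@@:2]1(c2cccc([N+](=O)[O-])c2)[CH2:4][C:8](=O)[O:1]1>>CC[C:2](c1cccc([N+](=O)[O-])c1)=[O:1].O=[C:8]=[CH2:4]`. Reading the two sides against each other, the ring comes apart into two molecules, the ketone `CC[C:2](=[O:1])c1cccc([N+](=O)[O-])c1` and ketene `[CH2:4]=[C:8]=O`. C4-C2 breaks and O1-C8 breaks, so the ring is cut at two opposite bonds. The other two ring bonds stay in place with a new order: C4-C8 rises to a double bond, the carbon-carbon double bond of ketene, and C2-O1 rises to a double bond, the carbonyl group of the ketone. All four ring bonds therefore change in the same step. No bond forms between atoms that were unbonded in the lactone, and no bond to hydrogen changes.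

The two oxygens part company. O1 stays on C2 and becomes the ketone oxygen, while the carbonyl oxygen on C8 becomes the oxygen of ketene. C8 ends up with two double bonds, and C4 becomes the methylene end of ketene. The ethyl group and the nitrophenyl ring stay on C2, which now has three substituents and is a stereocentre no longer. The nitro group stands on the ring, away from every bond that changes. What remains is the height of the saddle point between the lactone and the two fragments.

Each number in a solvent rests on single points at the gas-phase geometries, in electronic energy at B3LYP-D3(BJ)/def2-SVP, and is set against the gas phase; the barrier is counted from the minimum at the reactant end of the path; up to 0.5 kcal/mol counts as about the same. The calculation gives this ring cleavage a barrier of 48.5 kcal/mol in the gas phase. For acetonitrile, the conductor-like model raises the barrier by 0.5 kcal/mol; SMD raises it by 0.8 kcal/mol: the first counts as about the same as in the gas phase. For toluene, the conductor-like model raises the barrier by 0.3 kcal/mol; SMD raises it by 0.7 kcal/mol: the first counts as about the same as in the gas phase. Acetonitrile and toluene leave the barrier about where the other does, 0.2 kcal/mol apart, both in the conductor-like model. Charges are IAO charges. The labelled atoms are the four ring atoms O1, C2, C4 and C8 of the lactone as drawn, where C4-C2 and O1-C8 break and C4-C8 and C2-O1 rise to double bonds. Signs aside, the labelled atoms bear 0.16 e more charge at the transition state than at the reactant end of the path. Take 100 steps computed alike whose labelled atoms bear over 0.10 e more charge, signs aside, at the transition state: acetonitrile in the conductor-like model lowers the barrier in 64 of them, leaves it about the same in 20 and raises it in 16; this step is among the 20 with about the same barrier; in SMD acetonitrile raises this step's barrier.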